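`CC(C)O/[CH:5]=[CH:7]/[CH2:4][O:3][C:9](C)=[NH:1]`

A: Begin with what sits on the reacting atoms. C5 carries an isopropoxy group and has C7 as its double-bond partner. C4 is a methylene end between C7 and O3. O3 sits on C9, which also bears a methyl group and the imine nitrogen N1.

B: Write out the whole step.

A: It is `CC(C)O/[CH:5]=[CH:7]/[CH2:4][O:3][C:9](C)=[NH:1]>>CC(C)O[C@H:5]([NH:1][C:9](C)=[O:3])[CH:7]=[CH2:4]`.

B: What class does that make it?

A: The step drawn here, read from left to right, is a [3,3]-sigmatropic rearrangement of an allylic imidate to an amide (the Overman type).

B: Which bonds change?

A: N1-C5 forms and O3-C4 breaks. C9-O3 rises to a double bond and N1-C9 drops to a single bond. C4-C7 rises to a double bond and C7-C5 drops to a single bond. At the transition state the reacting atoms form a ring of six atoms, in a chair.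

B: What would one expect of the barrier from the structures alone?

A: The forecaster mistakenly reasoned that the isopropoxy group would make the alkene electron-rich at C5, whereas the electron-rich end of this enol ether is the far carbon, C7. That supposed polarization was expected to favour the new bond at C5. The ether oxygen should also stabilize partial positive charge on C5. The imidate oxygen should be a fairly good leaving partner. The forecaster concluded that the barrier would lie below that of plain unsubstituted allyl acetimidate.

B: And the energy of reaction?

A: The forecaster expected a downhill step from the change of imidate to amide with its stronger carbonyl. Nitrogen and the isopropoxy oxygen on one carbon should add some stabilization. The less substituted terminal alkene should be a small offset.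

B: How high does the calculation put the saddle point?

A: Unless something else is named, an energy here is an electronic energy at ωB97M-V/def2-TZVP on geometries from B3LYP-D3(BJ)/def2-SVP in the gas phase and a barrier is counted from the reactant at its lowest located minimum. For this step the calculation finds a barrier that comes to 36.3 kcal/mol in electronic energy above the reactant at its lowest located minimum at ωB97M-V/def2-TZVP//B3LYP-D3(BJ)/def2-SVP in the gas phase. The blind forecast of 25.0 kcal/mol for the barrier in electronic energy above the reactant at its lowest located minimum at ωB97M-V/def2-TZVP//B3LYP-D3(BJ)/def2-SVP in the gas phase turned out 11.3 kcal/mol too low.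

B: What do other levels give on the same structures?

A: Level after level on the same structures (the saddle point and the minima on both sides, from B3LYP-D3(BJ)/def2-SVP), the barrier in electronic energy above the reactant at its lowest located minimum in the gas phase reads 31.7 kcal/mol at B3LYP-D3(BJ)/def2-SVP, 31.4 kcal/mol at B3LYP-D3(BJ)/6-31G(d), 30.2 kcal/mol at B3LYP-D3(BJ)/def2-TZVP, 38.8 kcal/mol at M06-2X/def2-TZVP and 36.3 kcal/mol at ωB97M-V/def2-TZVP.

B: And measured against the level of the geometry?

A: With B3LYP-D3(BJ)/def2-SVP as the reference, B3LYP-D3(BJ)/6-31G(d)//B3LYP-D3(BJ)/def2-SVP moves the barrier, counted from the reactant at its lowest located minimum, by no more than 0.3 kcal/mol, in electronic energy in the gas phase: the two values count as about the same. Next, with B3LYP-D3(BJ)/def2-SVP as the reference, B3LYP-D3(BJ)/def2-TZVP//B3LYP-D3(BJ)/def2-SVP gives a barrier, counted from the reactant at its lowest located minimum, that is 1.5 kcal/mol lower, in electronic energy in the gas phase. Then, with B3LYP-D3(BJ)/def2-SVP as the reference, M06-2X/def2-TZVP//B3LYP-D3(BJ)/def2-SVP gives a barrier, counted from the reactant at its lowest located minimum, that is 7.1 kcal/mol higher, in electronic energy in the gas phase.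

B: What does a continuum medium do to the barrier?

A: Going from the gas phase to a conductor-like polarizable continuum model of acetonitrile at B3LYP-D3(BJ)/def2-SVP, in electronic energy, lowers the barrier, counted from the reactant at its lowest located minimum, by 2.3 kcal/mol. Next, going from the gas phase to the SMD (solvation model based on density) continuum model of acetonitrile at B3LYP-D3(BJ)/def2-SVP, in electronic energy, lowers the barrier, counted from the reactant at its lowest located minimum, by 2.2 kcal/mol. For the other medium, going from the gas phase to a conductor-like polarizable continuum model of toluene at B3LYP-D3(BJ)/def2-SVP, in electronic energy, lowers the barrier, counted from the reactant at its lowest located minimum, by 1.2 kcal/mol. With its second model, going from the gas phase to the SMD (solvation model based on density) continuum model of toluene at B3LYP-D3(BJ)/def2-SVP, in electronic energy, lowers the barrier, counted from the reactant at its lowest located minimum, by 1.2 kcal/mol.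

B: Where does the step lead?

A: The path ends with a -9.7 kcal/mol reaction energy in electronic energy between the minima at the two ends of the path at ωB97M-V/def2-TZVP//B3LYP-D3(BJ)/def2-SVP in the gas phase. The step also shows a -11.4 kcal/mol reaction energy in electronic energy between the minima at the two ends of the path at B3LYP-D3(BJ)/def2-SVP in the gas phase. Beside these stands a -16.0 kcal/mol reaction energy in electronic energy between the reactant and the product, each at its lowest located minimum at ωB97M-V/def2-TZVP//B3LYP-D3(BJ)/def2-SVP in the gas phase. The blind forecast of -18.0 kcal/mol for the reaction energy in electronic energy between the reactant and the product, each at its lowest located minimum at ωB97M-V/def2-TZVP//B3LYP-D3(BJ)/def2-SVP in the gas phase turned out 2.0 kcal/mol too low, which counts as a hit.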